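What happens to the bonds when this small dipole adds to a ketone, and how do the two possible ways round compare?

Let us start with what the two paths share. Both begin from the same pair of molecules: the dipole `[CH:6]#[N+:9][S-:4]` and the ketone `CC[C:3](C(C)(C)C)=[O:1]`. The dipole is a chain of three atoms, C6, N9 and S4, with a triple bond between C6 and N9, a positive formal charge on N9 and a negative one on S4. The ketone has its double bond between C3 and O1, and C3 also carries an ethyl group and a tert-butyl group. Whichever way round the partners add, the two ends of the dipole, C6 and S4, each take one end of that double bond. Two bonds form in each case. C3-O1 drops to a single bond. C6-N9 goes from a triple bond to a double bond as drawn. Each product, as drawn, is a five-membered ring.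

Now the fork: which end of the dipole goes to which end of the ketone? The carbon to dipole carbon path: this way round is one of two ways in which these two partners could add; calculation alone does not settle which way such partners take in an experiment. On that path the reaction runs as `[CH:6]#[N+:9][S-:4].CC[C:3](C(C)(C)C)=[O:1]>>CC[C@@:3]1(C(C)(C)C)[CH:6]=[N:9][S:4][O:1]1`: C6-C3 and S4-O1 are the new bonds, and the product is `CC[C@@]1(C(C)(C)C)C=NSO1`. The other way round is the carbon to dipole sulfur path, `[CH:6]#[N+:9][S-:4].CC[C:3](C(C)(C)C)=[O:1]>>CC[C@:3]1(C(C)(C)C)[S:4][N:9]=[CH:6][O:1]1`: here C6-O1 and S4-C3 are the new bonds, and the product is `CC[C@@:3]1(C(C)(C)C)[O:1][CH:6]=[N:9][S:4]1`. In this ring C3 is joined to both O1 and S4.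

That leaves three questions for each path. How long are the new bonds at the saddle point? How far have they come? How high is the barrier?

Look at the new bonds of the path we met a moment ago. The calculation has C6-C3 at 1.97 Å and S4-O1 at 2.49 Å at the transition state of the carbon to dipole carbon path. To say how far these two have come, we need a measure: the bond orders are of Wiberg's kind, in the IAO basis, at B3LYP-D3(BJ)/def2-SVP. The two forming bonds have made 38% of their change in bond order on average at the transition state of the carbon to dipole carbon path, with a synchronicity of 0.81 at the transition state of the carbon to dipole carbon path.

Turn to the second route and ask the same things. The optimised structure there has C6-O1 at 1.89 Å and S4-C3 at 2.74 Å at the transition state of the carbon to dipole sulfur path. The two forming bonds have made 32% of their change in bond order on average, with a synchronicity of 0.98 at the transition state of the carbon to dipole sulfur path.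

Now the height of each barrier. The level is ωB97M-V/def2-TZVP//B3LYP-D3(BJ)/def2-SVP in the gas phase and the energies are given in electronic energy, unless something else is named; a barrier is counted from the separated molecules. Set the two barriers side by side. Going from the carbon to dipole carbon path to the carbon to dipole sulfur path lowers the barrier in electronic energy above the separated molecules at ωB97M-V/def2-TZVP//B3LYP-D3(BJ)/def2-SVP in the gas phase by 14.0 kcal/mol, from 20.5 kcal/mol to 6.5 kcal/mol. The carbon to dipole sulfur path is favoured over the carbon to dipole carbon path, of the paths computed.

Next, the products. The reaction energy in electronic energy between the separate, relaxed molecules of the two sides at ωB97M-V/def2-TZVP//B3LYP-D3(BJ)/def2-SVP in the gas phase on the carbon to dipole carbon path, -24.8 kcal/mol, is higher than that on the carbon to dipole sulfur path, -40.0 kcal/mol.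

What sets the two transition states apart? Begin with the progress of the new bonds. The mean share of their change in bond order that the two forming bonds have made at the transition state of the carbon to dipole carbon path, 38%, is larger than that at the transition state of the carbon to dipole sulfur path, 32%. How evenly do the two new bonds move within each path? The synchronicity at the transition state of the carbon to dipole carbon path, 0.81, is smaller than that at the transition state of the carbon to dipole sulfur path, 0.98. And the two new bonds of the second route, side by side? At the transition state of the carbon to dipole sulfur path, C6-O1 and S4-C3 are about equally far along. Where do the saddle points stand on the way from reactants to products? The transition state is early in both paths.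

There is a second pair of barriers to set beside the first. The barrier in electronic energy above the separated molecules at B3LYP-D3(BJ)/def2-SVP in the gas phase on the carbon to dipole sulfur path, 3.1 kcal/mol, is lower than that on the carbon to dipole carbon path, 15.8 kcal/mol.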